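`CC/[CH:4]=[CH:2]\[CH:9]=[CH2:3].CC(=O)[C:7]#[CH:6]`

Student: How high is the barrier of this step, and how much does that number depend on the level of theory?

Tutor: Two bonds have to be made, C3-C6 and C4-C7, and the step as drawn is `CC/[CH:4]=[CH:2]\[CH:9]=[CH2:3].CC(=O)[C:7]#[CH:6]>>CC[C@@H:4]1[CH:2]=[CH:9][CH2:3][CH:6]=[C:7]1C(C)=O`. No bond is drawn as breaking outright, and every atom of both molecules ends up in the product. The remaining changes are among the multiple bonds. C2-C4 drops to a single bond. C3-C9 drops to a single bond as well. C9-C2 rises to a double bond. C6-C7, drawn triple on the left, is drawn double on the right. The ethyl group stays on C4 and the acetyl group stays on C7, while C3 and C6 carry only hydrogens. The new bond C4-C7 therefore joins the two substituted ends, and C3-C6 joins the two unsubstituted ends.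

The step drawn here, read from left to right, is a Diels-Alder reaction with an alkyne as the dienophile. Turning an acyl group about its bond to the alkyne carbon can give more than one saddle point, and only one of them is given here, so its barrier is not shown to be the lowest; in a check of twelve reactions of ester and ketone alkynes (b3lyp-d3bj with def2-svp, three starts each, one group turned) two or three were found, the next about as high as the lowest on ten.

Now to your question. At the saddle point the reacting atoms form a ring of six atoms, and that structure and the minima on both sides were optimised at B3LYP-D3(BJ)/def2-SVP. Each other level here is a single point on those structures. How high is the barrier at the level where the geometry was found? And what becomes of that number when the energy alone is taken at another level? Unless something else is named, barriers are counted from the separated molecules and given in electronic energy, in the gas phase, at B3LYP-D3(BJ)/def2-SVP.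

Begin with the shifts, one level at a time. From B3LYP-D3(BJ)/def2-SVP to B3LYP/6-31G(d)//B3LYP-D3(BJ)/def2-SVP the barrier, counted from the separated molecules, rises by 8.4 kcal/mol; both barriers are in electronic energy in the gas phase. Now the second single-point level. From B3LYP-D3(BJ)/def2-SVP to ωB97X-D/6-311+G(d,p)//B3LYP-D3(BJ)/def2-SVP the barrier, counted from the separated molecules, rises by 7.0 kcal/mol; both barriers are in electronic energy in the gas phase.

With the shifts in hand, the barriers themselves come next, in the same order of levels. One set of structures, the saddle point and the minima on both sides as optimised at B3LYP-D3(BJ)/def2-SVP, gives a barrier in electronic energy above the separated molecules in the gas phase of 13.8 kcal/mol at B3LYP-D3(BJ)/def2-SVP, 22.2 kcal/mol at B3LYP/6-31G(d) and 20.8 kcal/mol at ωB97X-D/6-311+G(d,p).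

One question remains, and it concerns the far end of the path: how much energy separates the product from the two starting molecules? For that gap, the calculation arrives at a -71.0 kcal/mol reaction energy at B3LYP-D3(BJ)/def2-SVP in the gas phase, in electronic energy, between the separate, relaxed molecules of the two sides. The first single point gives a -61.5 kcal/mol reaction energy at B3LYP/6-31G(d)//B3LYP-D3(BJ)/def2-SVP in the gas phase, in electronic energy, between the separate, relaxed molecules of the two sides. The remaining single point gives a -70.0 kcal/mol reaction energy at ωB97X-D/6-311+G(d,p)//B3LYP-D3(BJ)/def2-SVP in the gas phase, in electronic energy, between the separate, relaxed molecules of the two sides.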